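`C[C:1](=[C:6]=N)[CH:7]=[C:3](C)C`

The drawing puts one methyl group on C1, two methyl groups on C3, one hydrogen on C7, and a nitrogen carrying one hydrogen on C6: `C[C:1](=[C:6]=N)[CH:7]=[C:3](C)C>>[H]/N=[C:6]1/[C:1]2(C)[CH:7]1[C:3]2(C)C`. The steps classed with this one are steps that start from one molecule, taken from a public data set and computed anew; they share one pattern of bonds with it: two carbon-carbon bonds form and two carbon-carbon double bonds become single bonds. The sorting looks at the changing bonds and at which of them share an atom, at nothing beyond in the molecule; the members hold up to 9 non-hydrogen atoms.

The reactant `C[C:1](=[C:6]=N)[CH:7]=[C:3](C)C` is an open chain with no ring in it. The stretch from C1 through C6 to nitrogen is a ketenimine, with C6 carrying a double bond to each neighbour. A single bond runs from C1 to C7, and C7 carries a double bond to C3, an alkene joined straight onto the ketenimine carbon C1. In the step, the C1-C3 bond forms and the C7-C6 bond forms. Each new bond links two carbons that have one carbon between them in the chain: C7 between C1 and C3, C1 between C7 and C6. C1-C6 drops to a single bond, and C3-C7 drops to a single bond. The product `[H]/N=[C:6]1\[CH:7]2[C:3](C)(C)[C:1]12C` holds two three-membered rings sharing the C1-C7 bond, one of C1, C7 and C3, the other of C1, C7 and C6. C1 and C7 each now carry three ring bonds, C1 beside its methyl group and C7 beside its hydrogen, while C6 is a ring carbon carrying the imine double bond to nitrogen, and C3 a ring carbon carrying its two methyl groups.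

One level throughout, B3LYP-D3(BJ)/def2-SVP, gas phase, geometries and harmonic frequencies included; in this class one molecule passes through the saddle point; each barrier is taken from the minimum at the reactant end of the path. A barrier with zero-point energy is the electronic barrier plus the change in the energy that vibrations retain at absolute zero. In electronic energy the barrier is 59.7 kcal/mol, with zero-point energy 58.4 kcal/mol: this step's correction comes to -1.3 kcal/mol. The class is counted over 45 steps: their median correction is -1.7 kcal/mol, and four in five of them fall between -2.5 kcal/mol and -0.2 kcal/mol; the step told here lies inside that range. An estimate for a further step of the class: its electronic barrier with 1.7 kcal/mol taken off, give or take 1.5 kcal/mol; at least four counted steps in five bear that out. Checked on this step itself: 58.0 kcal/mol from the rule, 58.4 kcal/mol from the calculation, a distance of 0.4 kcal/mol, inside the margin.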